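What could the forecaster see, and what was hidden? It had the drawn structures, the list of bonds that change, the level and the medium. It had no energy, no length and no bond order from the calculation.

The structures say this much. The reactant `O=CCC1CC1` carries an aldehyde chain on a three-membered carbon ring, and the products are `C1=CC1` and `C=CO`. With labels the step is `C1[CH2:2][CH:4]1[CH2:8][CH:3]=[O:6]>>C1[CH:2]=[CH:4]1.[OH:6][CH:3]=[CH2:8]`. O6-H2 forms, C2-H2 breaks, C8-C4 breaks. The reacting atoms O6, C3, C8, C4, C2 and H2 make up a ring of six atoms at the transition state.

From there the forecaster reasoned toward a barrier. It thought that the hydrogen on a small-ring carbon would be unusually firmly bound. It reasoned that placing a double bond inside the three-membered ring would make the products costly, and that the enol would add to that cost. The forecaster concluded that the barrier should lie above that of an ordinary step of this type. It expected a transition state that would look like the products. The exocyclic carbon-carbon bond should therefore be stretched a good way, and the hydrogen was expected to sit closer to oxygen than to carbon.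

What has to be known first is where the atoms stand at the saddle point. How long is the new bond to oxygen? The optimised structure has O6-H2 measuring 1.08 Å at the transition state, against O6-H2 measuring 0.97 Å at the product end of the path. On that distance, the blind forecast of 1.20 Å for O6-H2 at the transition state was 0.12 Å too long, which counts as a hit. And the carbon-carbon bond that is given up? It starts with C8-C4 measuring 1.51 Å at the reactant end of the path, and the saddle point shows C8-C4 measuring 2.24 Å at the transition state. The forecast of 2.15 Å for C8-C4 was 0.09 Å too short, which counts as a hit. For the bond that hands over the hydrogen, the geometry has C2-H2 measuring 1.58 Å.

Lengths alone do not say how far a bond has come, so a second yardstick is needed. A word on it: the bond orders are of Wiberg's kind, in the IAO basis and the charges are IAO charges, at B3LYP-D3(BJ)/def2-SVP. By that yardstick, O6-H2 stands at 74% of its change in bond order at the transition state, and C2-H2 stands at 75% of its change in bond order. For the third bond, C8-C4 stands at 68% of its change in bond order. Over the set, the three forming and breaking bonds have made 73% of their change in bond order on average. As for the place of the saddle point on the path, the blind forecast that the transition state would be late holds: the saddle point is late.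

How high is the climb, and counted from where? The convention comes before the answer: energies are given in electronic energy at M06-2X/def2-TZVP//B3LYP-D3(BJ)/def2-SVP in the gas phase, unless something else is named, and a barrier is counted from the minimum at the reactant end of the path. Between the two ends the calculation finds a reaction energy in electronic energy between the minima at the two ends of the path at M06-2X/def2-TZVP//B3LYP-D3(BJ)/def2-SVP in the gas phase that comes to 54.0 kcal/mol. Over the saddle point it gives a 71.8 kcal/mol barrier in electronic energy above the minimum at the reactant end of the path at M06-2X/def2-TZVP//B3LYP-D3(BJ)/def2-SVP in the gas phase. Set against this number, the blind forecast of 62.0 kcal/mol for the barrier in electronic energy above the minimum at the reactant end of the path at M06-2X/def2-TZVP//B3LYP-D3(BJ)/def2-SVP in the gas phase was 9.8 kcal/mol too low.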